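`CC[C:6]#[N+:7][O-:8].C/[CH:4]=[CH:5]/[N+](=O)[O-]`

I start with what is drawn. An ethyl group sits on C6, the carbon end of the chain C6, N7, O8. On the other molecule, C4 carries a methyl group and C5 carries a nitro group. Here is the reaction: `CC[C:6]#[N+:7][O-:8].C/[CH:4]=[CH:5]/[N+](=O)[O-]>>CC[C:6]1=[N:7][O:8][C@@H:5]([N+](=O)[O-])[C@@H:4]1C`. As drawn, from left to right, this step is a 1,3-dipolar cycloaddition of a nitrile oxide to an alkene.

Two bonds form: C6-C4 and O8-C5. C4-C5 drops to a single bond, and C6-N7 drops from a triple to a double bond. The product holds a five-membered ring. I commit to that list of changes.

What height should I look for? The forecaster reasoned that the nitro group would lower the empty orbital of the alkene. The forecaster thought the methyl group on C4 would resist the new bond a little. It expected a barrier below that of an unactivated alkene.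

What should the step give back? The forecaster reasoned that two pi bonds were traded for two sigma bonds. It expected an exothermic step. It thought the lost conjugation between the nitro group and the alkene would reduce the gain slightly.

Now I need numbers. I fix my convention: unless the sentence names something else, read every energy as electronic energy at ωB97M-V/def2-TZVP on geometries from B3LYP-D3(BJ)/def2-SVP in the gas phase and every barrier as measured from the separated molecules. The calculation gives a 12.9 kcal/mol barrier at ωB97M-V/def2-TZVP//B3LYP-D3(BJ)/def2-SVP in the gas phase, in electronic energy, above the separated molecules. The blind forecast of 11.0 kcal/mol for the barrier in electronic energy above the separated molecules at ωB97M-V/def2-TZVP//B3LYP-D3(BJ)/def2-SVP in the gas phase came out 1.9 kcal/mol too low, which counts as a hit.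

That is one saddle point, and I can quote it several ways. I go through the kinds of energy one at a time and keep each apart. I step to zero-point energy and note a 13.9 kcal/mol barrier at ωB97M-V/def2-TZVP//B3LYP-D3(BJ)/def2-SVP in the gas phase, in electronic energy with zero-point energy, above the separated molecules.

The enthalpy of activation is the enthalpy difference between the transition state and the reactants, with zero-point and thermal energy included. For that quantity I note a 13.3 kcal/mol barrier at ωB97M-V/def2-TZVP//B3LYP-D3(BJ)/def2-SVP in the gas phase, in enthalpy, above the separated molecules.

Free energy comes next, and here I write down a 26.7 kcal/mol barrier at ωB97M-V/def2-TZVP//B3LYP-D3(BJ)/def2-SVP in the gas phase, in free energy (harmonic, 1 atm), above the separated molecules. Now the low modes: I switch the treatment and write a 27.3 kcal/mol barrier at ωB97M-V/def2-TZVP//B3LYP-D3(BJ)/def2-SVP in the gas phase, in free energy (low modes after Grimme, 1 atm), above the separated molecules. The standard state is my final switch, and I settle on a 25.4 kcal/mol barrier at ωB97M-V/def2-TZVP//B3LYP-D3(BJ)/def2-SVP in the gas phase, in free energy (low modes after Grimme, 1 M), above the separated molecules.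

So far I have counted from one zero. The other zero is the complex at the reactant end of the path. From there I read a 21.1 kcal/mol barrier at ωB97M-V/def2-TZVP//B3LYP-D3(BJ)/def2-SVP in the gas phase, in electronic energy, above the complex of the two partners. How far apart do the two zeros lie? Counted from the complex of the two partners the barrier in electronic energy at B3LYP-D3(BJ)/def2-SVP in the gas phase is 10.8 kcal/mol higher than counted from the separated molecules. Keep basis-set superposition in mind: with a double-zeta basis, partners that sit close use each other's basis functions, so the complex and the saddle point both come out a few kcal/mol too low relative to the separated molecules.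

Where does the step lead? The step shows a -48.1 kcal/mol reaction energy at ωB97M-V/def2-TZVP//B3LYP-D3(BJ)/def2-SVP in the gas phase, in electronic energy, between the separate, relaxed molecules of the two sides. The blind forecast of -45.0 kcal/mol for the reaction energy in electronic energy between the separate, relaxed molecules of the two sides at ωB97M-V/def2-TZVP//B3LYP-D3(BJ)/def2-SVP in the gas phase came out 3.1 kcal/mol too high. The path shows a -39.8 kcal/mol reaction energy at ωB97M-V/def2-TZVP//B3LYP-D3(BJ)/def2-SVP in the gas phase, in electronic energy, between the minima at the two ends of the path. The path also has a -30.1 kcal/mol reaction energy at B3LYP-D3(BJ)/def2-SVP in the gas phase, in electronic energy, between the minima at the two ends of the path.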